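In `F[C:8]F.C[Si](C)(C)[C:4]1=[CH:9]CCC1>>C[Si](C)(C)[C@:4]12CCC[C@H:9]1[C:8]2(F)F`, the reacting atoms carry a trimethylsilyl group on C4, one hydrogen on C9 and two fluorine atoms on C8. The step drawn here, read from left to right, is an addition of a singlet carbene to an alkene (cyclopropanation). The carbene partner, `F[C:8]F`, is difluorocarbene: C8 is bonded to its two fluorine atoms and to no other atom, and the molecule bears no formal charge. The alkene partner, `C[Si](C)(C)[C:4]1=[CH:9]CCC1`, is a cyclopentene whose five-membered ring holds C4 and C9, joined by the double bond, and three methylene groups. The product, `C[Si](C)(C)[C@:4]12CCC[C@H:9]1[C:8]2(F)F`, is one molecule with two rings that share C4 and C9: the five-membered ring of the alkene partner and a three-membered ring of C4, C9 and C8. Two bonds form, C8-C4 and C8-C9, and C4-C9 drops to a single bond; no atom leaves any molecule, and no bond breaks as drawn. In the product, C4 is bonded to silicon, C8, C9 and a ring methylene group, while C9 is bonded to C4, C8, a ring methylene group and its hydrogen. The product is drawn with a defined configuration at C4 and at C9. The two levels differ in how the energy is computed, not in the structures: the geometries are those of B3LYP-D3(BJ)/def2-SVP; all energies are electronic energies in the gas phase; each reaction energy is taken between the separate, relaxed molecules of the two sides. For this step the calculation gives a reaction energy of -53.0 kcal/mol at B3LYP/def2-SVP and of -58.0 kcal/mol at B3LYP-D3(BJ)/def2-SVP: a shift of -5.0 kcal/mol. Among the 153 steps counted for this class, the median shift is -4.2 kcal/mol, with eight of ten between -7.0 kcal/mol and -3.4 kcal/mol; this step is among those counted and lies inside that span. With a further step of this class in hand, take 4.2 kcal/mol off the value at B3LYP/def2-SVP, and the result estimates that step's reaction energy at B3LYP-D3(BJ)/def2-SVP; 2.8 kcal/mol is the margin (how far that span reaches from its median); that margin is on the change of level alone; a margin of more than half the median (2.8 kcal/mol on 4.2 kcal/mol) leaves the sign of the shift settled in eight cases of ten and its size open between -7.0 kcal/mol and -3.4 kcal/mol: what carries over is which way, not how far. Applied to this step, the rule turns -53.0 kcal/mol into -57.2 kcal/mol (less 4.2 kcal/mol), against -58.0 kcal/mol at B3LYP-D3(BJ)/def2-SVP; the difference, 0.8 kcal/mol, is inside the margin; if the 4.2 kcal/mol is left out, the gap comes to 5.0 kcal/mol.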